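Study notes: a bridged ketone that gives up its bridge.

The drawing comes first: `Cl[C:2]1=[C:1](C2CCCC2)[C@H:8]2CC[C@@H:5]1[C:6]2=[O:4]>>[O+:4]#[C-:6].Cl[C:2]1=[CH:5]CC[CH:8]=[C:1]1C1CCCC1`. C6 is the carbonyl carbon, double-bonded to O4, and it forms a one-atom bridge, bonded to both C5 and C8. Each of these two bridgeheads carries one hydrogen. C5 is bonded to C2, and C2 holds the chlorine. C8 is bonded to C1, and C1 holds the cyclopentyl ring. C1 and C2 share the one carbon-carbon double bond of the reactant. Two methylene groups link C5 to C8 on the other side, so C1, C2, C5, C8 and those two methylene carbons make up a six-membered ring. That ring is still there on the right of the arrow, in `ClC1=CCCC=C1C1CCCC1`, with the chlorine and the cyclopentyl ring on neighbouring carbons. Beside it stands carbon monoxide, `[C-]#[O+]`.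

As drawn, from left to right, this step is a cheletropic loss of carbon monoxide from a cyclic ketone to a diene.

Two bonds break, C5-C6 and C8-C6. C5-C2 rises to a double bond. C1-C8 rises to a double bond. C2-C1 drops to a single bond. C6-O4 rises to a triple bond, and C6 leaves with O4 as the small molecule.

What stays open is place and timing along the path. Conventions for the numbers: the level is B3LYP-D3(BJ)/def2-SVP in the gas phase, the energies are given in electronic energy and a barrier is counted from the minimum at the reactant end of the path, unless something else is named. The bond orders are of Wiberg's kind, in the IAO basis.

Now the path itself, watching C6 and its bonds to C5 and C8. The path runs in one stage. Where does the transition state lie? The transition state is reached at 49% of the stretch of the path in which the bonds change. The bonds to watch at that point are C5-C6 and C8-C6. 49% of the way along the stretch of the path in which the bonds change, the electronic energy at B3LYP-D3(BJ)/def2-SVP in the gas phase lies 35.4 kcal/mol above the minimum at the reactant end of the path; C5-C6 measures 2.11 Å (bond order 0.39), C8-C6 measures 2.09 Å (0.40).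

In the calculation the climb is a barrier that comes to 35.4 kcal/mol in electronic energy above the minimum at the reactant end of the path at B3LYP-D3(BJ)/def2-SVP in the gas phase. Beside it stands a barrier that comes to 39.5 kcal/mol in electronic energy above the minimum at the reactant end of the path at ωB97M-V/def2-TZVP//B3LYP-D3(BJ)/def2-SVP in the gas phase.

How far have the two breaking bonds got at the transition state? At the transition state the two breaking bonds stand, on average, at 57% of their change in bond order; under 40% counts as early and over 60% as late, so it is central; the per cent of the stretch measures something else, the place on the way.

Do C5-C6 and C8-C6 change together, or one after the other? Along the path C5-C6 and C8-C6 change together.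

Now C6 again, with its contacts to C5 and C8. 97% of the way along the stretch of the path in which the bonds change, the electronic energy at B3LYP-D3(BJ)/def2-SVP in the gas phase lies 20.3 kcal/mol above the minimum at the reactant end of the path; C5-C6 measures 2.64 Å (bond order 0.05), C8-C6 measures 2.63 Å (0.06). The path goes on beyond the point at 97% of that stretch: the energy there is still 11.3 kcal/mol above the minimum at the product end of the path. The calculation gives a 9.0 kcal/mol reaction energy in electronic energy between the minima at the two ends of the path at B3LYP-D3(BJ)/def2-SVP in the gas phase.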